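Read from the structures, the reaction `C=CC[N+:5](=[CH2:8])[O-:7].C/[CH:6]=[CH:2]/[N+](=O)[O-]>>C=CC[N:5]1[CH2:8][C@H:6](C)[C@@H:2]([N+](=O)[O-])[O:7]1` carries three groups at its reacting atoms: an allyl group on N5, a methyl group on C6 and a nitro group on C2. C8 is a methylene end, double-bonded to N5 and carrying two hydrogens. O7 is a terminal oxygen on N5, and it bears a formal negative charge beside the formal positive charge on N5. In `C=CC[N+:5](=[CH2:8])[O-:7]` the reacting unit is therefore the chain of C8, N5 and O7, with the carbon-carbon double bond of the allyl group standing one methylene away from N5. In `C/[CH:6]=[CH:2]/[N+](=O)[O-]` a double bond, drawn trans, joins C6 and C2. Each of these two carbons carries one hydrogen; C6 also carries the methyl group, and C2 is bonded to the nitrogen of the nitro group.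

As drawn, from left to right, this step is a 1,3-dipolar cycloaddition of a nitrone to an alkene.

The drawn connectivity pairs the methylene end with the methyl-bearing carbon and the oxygen with the nitro-bearing carbon. Two bonds form between the two molecules: C8-C6 is a new bond between the two carbons, and O7-C2 is a new bond between the oxygen and the carbon that holds the nitro group. C8-N5 drops to a single bond. C6-C2 drops to a single bond as well. N5 and O7 stay joined in the drawn product, and neither of them carries a formal charge there. The product `C=CC[N:5]1[CH2:8][C@H:6](C)[C@@H:2]([N+](=O)[O-])[O:7]1` contains a five-membered ring that runs through N5, C8, C6, C2 and O7 and closes back on N5. In this ring C8 is a methylene between N5 and C6, C6 holds the methyl group, and C2, the ring neighbour of O7, holds the nitro group. The allyl group remains on N5 with its double bond as in the reactant, and the nitro group appears unchanged on C2. Both C6 and C2 are drawn as stereocentres, each with one hydrogen. At the saddle point the reacting atoms form a ring of five atoms, and the arrangement is endo.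

At B3LYP-D3(BJ)/def2-SVP in the gas phase: electronic energies, counted from the complex of the two partners; a bond's progress is the share made of its change in Wiberg bond order between the path's two ends. 13.6 kcal/mol is the barrier, -22.8 kcal/mol the reaction energy. At the saddle point C8-C6 measures 2.04 Å (bond order 0.48) and O7-C2 measures 2.20 Å (bond order 0.29). The 415 steps of its class, computed alike, have a median of 39% for how far the two forming bonds have come at the saddle point, and eight of ten lie between 30% and 42%; here it is 39% on the mean: this step lies inside that span. Halved at the median of their reaction energies, -20.9 kcal/mol, these steps show a median of 37% at the saddle points of the more downhill half and of 41% in the other half: in this class the bonds have come less far at the saddle points of the more downhill steps; this step is of the more downhill half. Its class beside two others computed alike, in the order of their median reaction energies; each gives that median and the median of how far the bonds have come at the saddle points: 78 steps of the kind a Diels-Alder reaction with an alkyne as the dienophile: -54.9 kcal/mol, 29%; this step's own class, 415 steps: -20.9 kcal/mol, 39%; 49 steps of the kind a loss of carbon monoxide from a pyrrole-2,3-dione to an imidoylketene: +39.7 kcal/mol, 75%. Eight of ten or more of the steps of this step's class keep within 9 points of its median; allow for as much on a next step of the class; less far the more downhill that next step is. At the more reliable ωB97M-V/def2-TZVP the median reaction energy for the loss of carbon monoxide from a pyrrole-2,3-dione to an imidoylketene would be about +31 kcal/mol in place of +39.7 kcal/mol.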